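`N#C[C:5]1=[C:1](c2ccccc2F)[C@H:9]2O[C@@H:4]1[CH:2]=[CH:7]2>>N#C[c:5]1[c:1](-c2ccccc2F)[cH:9]o[cH:4]1.[CH:7]#[CH:2]`

`N#C[C:5]1=[C:1](C2CCC2)[C@@H:9]2O[C@H:4]1[CH:2]=[CH:7]2>>N#C[c:5]1[c:1](C2CCC2)[cH:9]o[cH:4]1.[CH:7]#[CH:2]`

The pair shown is made of two reactions of a single class: from left to right as drawn, a retro-Diels-Alder loss of an alkyne from a 7-oxanorbornadiene to a furan each time.

The single change between the two structures is the group on C1: a 2-fluorophenyl group in the 2-fluorophenyl member, a cyclobutyl group in the cyclobutyl member. The left-hand side of each reaction is one bicyclic molecule. Its bridgehead carbons C9 and C4 are joined by the bridging oxygen and by two two-carbon links, C1 and C5 in one, C7 and C2 in the other; C5 carries the cyano group. The right-hand side is two molecules: a furan, whose ring consists of the oxygen with C9, C1, C5 and C4, and acetylene, made up of C7 and C2. For both members, the bonds C9-C7 and C4-C2 break, and the right-hand side has no link between atoms that were unconnected on the left. Among the atoms still bonded to each other, C9-C1 and C5-C4 each rise to a double bond, C1-C5 drops to a single bond, and C2-C7 rises from a double to a triple bond. On each side the varied group sits directly on C1, an atom whose bonds change, and next to C9, an end of a broken bond. C4 and C2 lie further off from it. In the 2-fluorophenyl member the fluorine stands on the ring carbon adjacent to the one bonded to C1.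

The same structures, those optimised in the gas phase, are used in both media; neither the kind of energy nor the level changes: each number is an electronic reaction energy at B3LYP-D3(BJ)/def2-SVP; right-hand side less left-hand side, taken between the separate, relaxed molecules of the two sides: that is either member's reaction energy; lower means further towards the negative; at 1.0 kcal/mol or less apart, two reaction energies are too close to call.

The 2-fluorophenyl member's reaction energy in the gas phase amounts to 19.4 kcal/mol, the cyclobutyl member's to 17.1 kcal/mol; the two differ by 2.3 kcal/mol, with the cyclobutyl member the lower.

Taken in a conductor-like polarizable continuum model of acetonitrile, the reaction energy is 18.2 kcal/mol in the 2-fluorophenyl member's case and 16.8 kcal/mol in the cyclobutyl member's: a difference of 1.4 kcal/mol, and the cyclobutyl member lies lower.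

Subtracting the 2-fluorophenyl member's reaction energy from the cyclobutyl member's gives the energy of a formal exchange: the cyclobutyl member's reaction forwards, the 2-fluorophenyl member's backwards.

On going from the gas phase to the conductor-like model of acetonitrile the reaction energy of the 2-fluorophenyl member shifts by -1.2 kcal/mol, the one of the cyclobutyl member by -0.3 kcal/mol: the difference goes from -2.3 kcal/mol to -1.4 kcal/mol, a change of 0.9 kcal/mol.

For 202 pairs from 157 reactions of the class, this change of medium shifts a reaction energy by 1.0 kcal/mol and the difference within a pair by 0.4 kcal/mol, median sizes; in eight pairs out of ten the difference changes by at most 0.8 kcal/mol; a lower member is named in the gas phase in 108 pairs; in the conductor-like model of acetonitrile that member stays lower in 99, gives way in none, and the call is too close in 9; this pair was itself counted.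

Looking ahead to the next pair of this class, carry the difference in the gas phase over unchanged; eight times out of ten the difference in the conductor-like model of acetonitrile lies within 0.8 kcal/mol of that; in 99 of the 108 ranked pairs the lower member stays the same; the 0.4 kcal/mol of a difference compares with 1.0 kcal/mol for a reaction energy on its own: at least double; the counts compare one setting with the other and give no verdict on the continuum model.

For this pair the rule is off by 0.9 kcal/mol, a miss outside the 0.8 kcal/mol that covers eight pairs in ten; and the cyclobutyl member keeps the lower reaction energy from the gas phase to the conductor-like model of acetonitrile.

How often such an estimate holds was counted on some computed cases of the class; for further cases it may hold less often.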